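The drawn structures set the question: `C(#CC(=O)OCC)[C@@H:7](O/C=C/C(OC)=O)C(C)C.O=C1c2c(cccc2)C([N:3]1[O:9])=O>>O(/C=C/C(OC)=O)[C:7](C#CC(=O)OCC)C(C)C.C1([N:3](C(c2ccccc21)=O)[OH:9])=O`. On the left, C7 of the substrate carries H7, the ether oxygen, the isopropyl group and the alkyne that ends in the ethyl ester. O9 sits on N3, the nitrogen between the two carbonyl groups of the phthalimide oxyl. On the right, the former H7 sits on O9 and C7 bears the unpaired electron. C7-H7 breaks and H7-O9 forms.

In kind, the step is a hydrogen atom transfer to the phthalimide N-oxyl radical.

What barrier would the structures alone suggest? The forecaster was given the structures, the changing bonds, the method and what was asked, but no number. The forecaster reasoned that the radical at C7 would be well stabilised by the alkyne and the ether oxygen. It expected a weak carbon-hydrogen bond and a moderately exothermic step. Two factors should oppose a very low barrier. The forecaster thought that the acrylate ester would draw on the lone pair of the ether oxygen. It also reasoned that an electrophilic oxyl radical would meet an electron-poor alkynoate in a mild polarity mismatch. The forecaster judged the height of the barrier from these points.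

What should the transition state look like? The forecaster reasoned that an exothermic step would give a slightly early transition state close to symmetric. It expected C7-H7 to stretch clearly and H7-O9 to be the shorter of the two, because oxygen-hydrogen bonds should be intrinsically shorter.

How large is the barrier? Gas-phase electronic energy is meant, counted from the complex of the two partners. The energies and geometries come from OrbMol v2, a neural network potential. The potential imitates ωB97M-V with def2-TZVPD. A small network taught on like steps at the potential's target DFT level adjusted the electronic energies and left the geometries unchanged. The calculation gives the transfer of H7 a 23.8 kcal/mol barrier. The blind forecast of 11.0 kcal/mol for the barrier ended up 12.8 kcal/mol too low. The start is one located arrangement of the partners, in one conformer, which need not be the lowest.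

What of the bond that carries the receiving oxygen? The computed structures have N3-O9 at 1.25 Å at the reactant end, an N3-O9 distance of 1.32 Å in the transition structure and an N3-O9 distance of 1.36 Å in the path's last minimum.

Where does the hydrogen stand relative to the oxygen? The product has H7-O9 measuring 0.97 Å at the end of the path, and the saddle point has H7-O9 measuring 1.21 Å at the saddle point. The guess of 1.24 Å for H7-O9 was 0.03 Å too long.

And relative to the carbon? The reactant has a C7-H7 separation of 1.10 Å in the path's first minimum, and the saddle point has C7-H7 of length 1.34 Å at the saddle point. The forecast of 1.27 Å for C7-H7 was 0.07 Å too short. Zero-point energy is not part of the electronic energies, and a hydrogen moves in this step.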